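`CN(C)C(=O)[C@H:7]1[CH2:3][O:4][C:6]1=O`

Reading the drawing: C7 carries the dimethylamide group through its carbonyl carbon, C3 is a methylene, and C6 is a carbonyl carbon. Here is the step: `CN(C)C(=O)[C@H:7]1[CH2:3][O:4][C:6]1=O>>CN(C)C(=O)[CH:7]=[CH2:3].O=[C:6]=[O:4]`.

As drawn, from left to right, this step is a loss of carbon dioxide from a beta-lactone ([2+2] cycloreversion to an alkene).

The reactant `CN(C)C(=O)[C@H:7]1[CH2:3][O:4][C:6]1=O` is a single molecule holding a four-membered ring. Going round it once: C7 is bonded to C3, C3 to O4, O4 to C6, and C6 back to C7. C6 also bears a carbonyl oxygen outside the ring, and C7 bears one hydrogen and is drawn as a stereocentre.

The product side has two molecules. One is `[CH2:3]=[CH:7]C(=O)N(C)C`, an alkene with the dimethylamide group on C7 and a methylene end at C3. The other is `O=[C:6]=[O:4]`, carbon dioxide, made up of C6, O4 and the carbonyl oxygen of C6.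

Every ring atom has a bond that breaks: C7-C6 breaks and C3-O4 breaks. No pair of atoms that is unbonded in the reactant is bonded on the product side. What is new is two double bonds: C7-C3 rises to a double bond, and O4-C6 rises to a double bond. C6 ends up with two double bonds to oxygen and no bond to carbon. O4 ends up with C6 as its one partner. C7 is an alkene carbon on the product side and is no stereocentre there, and the amide carbonyl carbon stands directly on the C7-C3 double bond.

For both reaction energies the reactant side's energy is taken off the product side's: a difference between the separate, relaxed molecules of the two sides; throughout this class one molecule becomes two; geometries, harmonic frequencies and energies are all computed at B3LYP-D3(BJ)/def2-SVP in the gas phase. This step's reaction energy is -8.5 kcal/mol in electronic energy and -12.0 kcal/mol with zero-point energy: a correction of -3.5 kcal/mol. Zero-point energy is what vibrations hold even at absolute zero; where one molecule splits, some of its vibrations turn into translation and rotation of the two parts, which takes from the product side's zero-point energy. Over all 8,144 computed steps in which one molecule becomes two, whatever their class, none larger than 24 non-hydrogen atoms, the correction has a median of -3.8 kcal/mol, and four in five lie between -5.0 kcal/mol and -2.4 kcal/mol; without a class to go by, the estimate is the electronic reaction energy less 3.8 kcal/mol, give or take 1.4 kcal/mol. Narrowed to this class (172 counted steps) the median correction is -2.6 kcal/mol and four in five fall between -3.2 kcal/mol and -2.3 kcal/mol; this step lies under that range. The class's rule gives a further step's reaction energy with zero-point energy as its electronic reaction energy less 2.6 kcal/mol, give or take 0.6 kcal/mol, as far as that range reaches from the median; such a margin covers the correction alone and says nothing of how accurate either reaction energy is. This step by the coarser rule: -12.3 kcal/mol, against -12.0 kcal/mol from the calculation, a gap of 0.3 kcal/mol, inside that rule's margin of 1.4 kcal/mol. By the class's median, -8.5 kcal/mol less 2.6 kcal/mol, the estimate for this step is -11.1 kcal/mol: a gap of 0.9 kcal/mol to the computed -12.0 kcal/mol, outside the class's margin of 0.6 kcal/mol; on this step the rule by the count of molecules is the closer of the two.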